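How high is the barrier for `COC(=O)O[C:7]1=[C:8](C)[CH2:5][S@@:2](=O)[O:4][CH2:6]1>>COC(=O)O[C:7]([C:8](C)=[CH2:5])=[CH2:6].O=[S:2]=[O:4]`, and how far does that number differ from level to level?

Good question; let us start with the drawing. The ring has six atoms: C7, C8, C5, S2, O4 and C6. C7 carries the oxygen of the carbonate group, C8 carries a methyl group, and the ring's double bond joins these two atoms. C5 and C6 are both methylene groups: C5 stands between C8 and the sulfur atom S2, and C6 stands between C7 and O4. S2 also bears a second oxygen, outside the ring.

The step drawn here, read from left to right, is a retro-hetero-Diels-Alder loss of sulfur dioxide from a sultine to a diene.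

Now compare the two sides. C5-S2 breaks, and C6-O4 breaks. C8-C7 drops to a single bond. C5-C8 gains double-bond character, C7-C6 rises to a double bond, and O4-S2 rises to a double bond.

Two questions stay open. How high above the reactant does the saddle point stand? And how far apart do the numbers lie from one level to another? The saddle point and the minima on both sides were optimised at B3LYP-D3(BJ)/def2-SVP, and each other level is a single point on those geometries.

For the numbers, here the level is B3LYP-D3(BJ)/def2-SVP in the gas phase, energies are told in electronic energy and a barrier is measured from the reactant at its lowest located minimum, save where something else is named. The step has a barrier that comes to 20.3 kcal/mol above the reactant at its lowest located minimum, in electronic energy at B3LYP-D3(BJ)/def2-SVP in the gas phase. The first single point yields a barrier that comes to 15.6 kcal/mol above the reactant at its lowest located minimum, in electronic energy at B3LYP-D3(BJ)/def2-TZVP//B3LYP-D3(BJ)/def2-SVP in the gas phase. The second yields a barrier that comes to 21.4 kcal/mol above the reactant at its lowest located minimum, in electronic energy at PBE0-D3(BJ)/def2-TZVP//B3LYP-D3(BJ)/def2-SVP in the gas phase. The third yields a barrier that comes to 27.1 kcal/mol above the reactant at its lowest located minimum, in electronic energy at M06-2X/6-311+G(d,p)//B3LYP-D3(BJ)/def2-SVP in the gas phase.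

What about the two sides themselves? On the geometry's own level, the step has a reaction energy of 15.9 kcal/mol between the separate, relaxed molecules of the two sides, in electronic energy at B3LYP-D3(BJ)/def2-SVP in the gas phase. The first single point yields a reaction energy of 6.2 kcal/mol between the separate, relaxed molecules of the two sides, in electronic energy at B3LYP-D3(BJ)/def2-TZVP//B3LYP-D3(BJ)/def2-SVP in the gas phase. The second yields a reaction energy of 14.7 kcal/mol between the separate, relaxed molecules of the two sides, in electronic energy at PBE0-D3(BJ)/def2-TZVP//B3LYP-D3(BJ)/def2-SVP in the gas phase. The third yields a reaction energy of 18.7 kcal/mol between the separate, relaxed molecules of the two sides, in electronic energy at M06-2X/6-311+G(d,p)//B3LYP-D3(BJ)/def2-SVP in the gas phase.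

Finally, set each barrier beside the one from the geometry's own level. In electronic energy in the gas phase, the change from B3LYP-D3(BJ)/def2-SVP to B3LYP-D3(BJ)/def2-TZVP//B3LYP-D3(BJ)/def2-SVP lowers the barrier, counted from the reactant at its lowest located minimum, by 4.7 kcal/mol. Next, in electronic energy in the gas phase, the change from B3LYP-D3(BJ)/def2-SVP to PBE0-D3(BJ)/def2-TZVP//B3LYP-D3(BJ)/def2-SVP raises the barrier, counted from the reactant at its lowest located minimum, by 1.1 kcal/mol. Last, in electronic energy in the gas phase, the change from B3LYP-D3(BJ)/def2-SVP to M06-2X/6-311+G(d,p)//B3LYP-D3(BJ)/def2-SVP raises the barrier, counted from the reactant at its lowest located minimum, by 6.8 kcal/mol. Outside that comparison, ωB97M-V/def2-TZVP, which benchmarks usually find more accurate, gives this step a barrier of 24.4 kcal/mol and a reaction energy of +10.3 kcal/mol on the same geometries.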